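`COC(=O)C[N:5]=[N+:2]=[N-:1].COC(=O)O[CH:4]=[CH2:8]`

What does one group on C4 do to the barrier when an azide adds across a double bond? Look at the structures with me, beginning with the methoxycarbonyloxy member: `COC(=O)C[N:5]=[N+:2]=[N-:1].COC(=O)O[CH:4]=[CH2:8]>>COC(=O)C[N:5]1[N:2]=[N:1][C@H:4](OC(=O)OC)[CH2:8]1`. You have the azide `COC(=O)C[N:5]=[N+:2]=[N-:1]` and the alkene `[CH2:8]=[CH:4]OC(=O)OC`. N5, the azide nitrogen that carries the side chain, bonds to C8, and the terminal nitrogen N1 bonds to C4. Two bonds form, a ring of five atoms closes, and C8-C4 and N5-N2 each drop to a single bond.

Now the formyl member: `COC(=O)C[N:5]=[N+:2]=[N-:1].O=C[CH:4]=[CH2:8]>>COC(=O)C[N:5]1[N:2]=[N:1][C@@H:4](C=O)[CH2:8]1`. The azide is the same, and the partner is `[CH2:8]=[CH:4]C=O`. What has changed? Only the group on C4: in one member it is joined through an oxygen, in the other through the carbonyl carbon. Where does that group sit? Directly on a reacting atom, as C4 receives the new bond to N1, while C8 stays a bare methylene end.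

That leaves you with three questions. How far apart are the two barriers? Do the two new bonds keep pace? Where does the charge sit at the saddle point?

For the energies in what follows, the level is ωB97M-V/def2-TZVP//B3LYP-D3(BJ)/def2-SVP in the gas phase, the energies are given in electronic energy and a barrier is counted from the separated molecules, unless something else is named. How far apart, then? From the formyl member to the methoxycarbonyloxy member the barrier in electronic energy above the separated molecules at ωB97M-V/def2-TZVP//B3LYP-D3(BJ)/def2-SVP in the gas phase goes up by 8.6 kcal/mol, from 13.8 kcal/mol to 22.4 kcal/mol.

Turn to the transition states, and note that by bond order is meant the Wiberg bond order in the IAO basis, by charge the IAO charge, at B3LYP-D3(BJ)/def2-SVP. The group stands on C4. Ask about N1-C4, and then about N5-C8. Which of the two has come further in the methoxycarbonyloxy member? N5-C8 and N1-C4 are about equally far along at the transition state of the methoxycarbonyloxy member. How evenly do the bonds change across the pair? The synchronicity at the transition state of the methoxycarbonyloxy member, 0.96, is larger than that at the transition state of the formyl member, 0.78. And how far have they come? The mean share of their change in bond order that the two forming bonds have made at the transition state of the formyl member, 35%, and that at the transition state of the methoxycarbonyloxy member, 37%, are about the same, and the transition state is early in both members.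

Where does each step end, once the ring has closed? The reaction energy in electronic energy between the separate, relaxed molecules of the two sides at ωB97M-V/def2-TZVP//B3LYP-D3(BJ)/def2-SVP in the gas phase for the formyl member, -29.5 kcal/mol, is higher than that for the methoxycarbonyloxy member, -30.9 kcal/mol. The pair has a second set of barriers as well: the barrier in electronic energy above the separated molecules at B3LYP-D3(BJ)/def2-SVP in the gas phase for the formyl member, 6.4 kcal/mol, is lower than that for the methoxycarbonyloxy member, 14.0 kcal/mol.

Now go round the reacting atoms, and start at the atom that carries the group. In the calculation, the charge on C4 at the transition state of the formyl member, -0.23 e, is more negative than that at the transition state of the methoxycarbonyloxy member, 0.03 e. Its new partner is N1, and there the charge on N1 at the transition state of the formyl member, -0.13 e, is more positive than that at the transition state of the methoxycarbonyloxy member, -0.17 e. Then comes the methylene end, where the charge on C8 at the transition state of the formyl member, -0.20 e, is more positive than that at the transition state of the methoxycarbonyloxy member, -0.29 e.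

Does the charge on C8 go along with the barrier here?

In this pair the lower barrier in electronic energy above the separated molecules at ωB97M-V/def2-TZVP//B3LYP-D3(BJ)/def2-SVP in the gas phase goes with the less negative charge on C8 at the transition state.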